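You asked what happens in this step, and how steep it is, so start with the drawing: `[Rh+2:5]<-1<-2<-3<-4([O:2]C(=[O:3])C)(<-[n:4]5c(-c6oc7ccccc7[cH:1]6)ccnc5Nc5cc(OC)ccc5)<-[cH]5[cH-]4[cH]3[cH]1[cH]52>>[Rh+2:5]<-1<-2<-3<-4<-5(<-[O:2]=C(C)[OH:3])(<-[cH]6[cH]4[cH-]1[cH]2[cH]36)[c:1]1c2ccccc2oc1-c1[n:4]5c(Nc2cc(ccc2)OC)ncc1` In the drawing Rh5-C1 and H1-O3 form while C1-H1 breaks. The step is a carbon-hydrogen cleavage at rhodium in which a bound carboxylate takes the hydrogen. At the start Rh5 holds cyclopentadienyl and acetate. Behind the coordinates and energies stands OrbMol v2, which is a neural network potential. The acetate sits on the metal through Rh5-O2, the pyrimidine through Rh5-N4, and H1 begins on C1 of the benzofuran. At the start C1 is within reach of Rh5, a contact that is not drawn. The system bears a single positive charge, and no counterion was included. At the end, acetic acid stays on Rh5 through O2, the former H1 sits on O3, and C1 and N4 complete a five-membered ring around the metal.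

The forecast came first, from a forecaster given the kind of step, the drawing and a short note on the start, and no number. It read the metal as a cationic, electron-poor rhodium and C1 as an electron-rich furan carbon already touching Rh5, with O3 placed to reach H1 in a short six-membered shuttle, and it took much of the cost of approach as already paid. It judged the cleavage easy, with only some strain from forcing the benzofuran and pyrimidine into a planar five-membered ring and mild crowding from the anilino group beside N4, and it settled on a modest barrier. For the end it pictured a strong Rh5-C1 bond in a chelate, with acetic acid still held through O2, and it reasoned that the carbon donor would pay for the lost anionic acetate, giving moderate exothermicity. It placed the saddle point central to slightly late, with Rh5-C1 almost formed and C1-H1 well stretched.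

Now turn to the calculation. OrbMol v2 imitates ωB97M-V/def2-TZVPD; a small network taught at this level on similar steps corrected its electronic energies. Electronic energies contain no zero-point energy, while a hydrogen moves in this step. Gas-phase electronic energy is meant, counted from the starting minimum. How steep is the step? It takes a climb of 9.8 kcal/mol to the saddle point. One starting conformer lies behind the barrier. The guess for the barrier, 10.0 kcal/mol, came out 0.2 kcal/mol too high. The start is the form with one carboxylate arm free, and the cost of getting there from the chelate is left out. Where does the step end up? The second minimum sits 5.9 kcal/mol below the first. On end minus start the forecaster offered -5.0 kcal/mol, which is 0.9 kcal/mol too high. Together these figures give 15.7 kcal/mol for the reverse step.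

Follow the metal and its carbon next. Rh5-C1 is 2.36 Å before the step, 2.16 Å at the transition state and 2.02 Å after the step. The guess of 2.16 Å for Rh5-C1 at the saddle met the computed value. Then follow the hydrogen as it leaves carbon for oxygen. C1-H1 is 1.08 Å before the step and 1.29 Å at the saddle point. For C1-H1 at the transition state the guess stood at 1.35 Å, 0.06 Å too long. At the saddle point H1-O3 is 1.35 Å, after the step 0.98 Å. The angle C1-H1-O3 measures 175° at the saddle. Last, look at the other contacts around the metal. Rh5-O2 passes from 2.04 Å through 2.09 Å in the transition structure to 2.14 Å. At the saddle point Rh5-N4 measures 2.10 Å; it is 2.09 Å before the step and 2.12 Å after the step. The angle O2-Rh5-C1 measures 98° at the saddle point, and the angle N4-Rh5-C1 moves from 79° at the saddle point to 78° after the step.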